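You asked what the barrier of this cycloaddition does when the alkyne carries an isopropyl group in place of a hydrogen.

Begin with the groups on the reacting atoms, as drawn for the isopropyl member: `C[c:10]1[n:9][n:7][cH:6][n:4][n:1]1.CC(C)[C:11]#[CH:5]>>CC(C)[C:11]1=[CH:5][C@@:10]2(C)[N:9]=[N:7][C@@H:6]1[N:4]=[N:1]2`. The ring `C[c:10]1[n:9][n:7][cH:6][n:4][n:1]1` has six atoms, four of them nitrogen. C10 carries a methyl group and C6 carries a hydrogen. The alkyne `[CH:5]#[C:11]C(C)C` has the isopropyl group on C11 and a hydrogen on C5. In the hydrogen member, `C[c:10]1[n:9][n:7][cH:6][n:4][n:1]1.[CH:5]#[CH:11]>>C[C@@:10]12[N:9]=[N:7][C@@H:6]([N:4]=[N:1]1)[CH:11]=[CH:5]2`, the partner is `[CH:5]#[CH:11]`, with a hydrogen on both C5 and C11. Two bonds form, C10-C5 and C6-C11. The group that varies stands directly on C11, an atom that gains a bond.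

The forecaster reasoned that the isopropyl group would do two opposing things. As an alkyl group it should feed a little electron density into the reaction and ease the approach to the ring. As a branched group on C11 it should press against the ring, and it would cost more to bend away from the line of the alkyne than a hydrogen. The forecaster judged that the second effect would outweigh the first. The forecaster concluded that the hydrogen member would have the lower barrier and that the gap would be small.

What follows is electronic energy at ωB97M-V/def2-TZVP on geometries from B3LYP-D3(BJ)/def2-SVP in the gas phase, with each barrier counted from the separated molecules, wherever nothing else is named. On the ordering of the two members, the blind forecast that the hydrogen member would have the lower barrier does not hold: the barrier in electronic energy above the separated molecules at ωB97M-V/def2-TZVP//B3LYP-D3(BJ)/def2-SVP in the gas phase for the isopropyl member, 16.6 kcal/mol, is lower than that for the hydrogen member, 17.9 kcal/mol. The blind forecast of 1.5 kcal/mol for the gap by which the hydrogen member would lie below the other, both barriers taken in electronic energy above the separated molecules at ωB97M-V/def2-TZVP//B3LYP-D3(BJ)/def2-SVP in the gas phase, came out 2.8 kcal/mol too large. In the calculation, the barrier in electronic energy above the separated molecules at ωB97M-V/def2-TZVP//B3LYP-D3(BJ)/def2-SVP in the gas phase of the isopropyl member lies 1.3 kcal/mol below that of the hydrogen member.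

Now look at the transition states, one member at a time. The bond to ask about is C6-C11, at the carbon that carries the group, and beside it C10-C5, which closes the other side of the new ring. How far has each of them come in each member? The bond orders are of Wiberg's kind, in the IAO basis, at B3LYP-D3(BJ)/def2-SVP. Starting from the isopropyl alkyne, at the transition state of the isopropyl member, C10-C5 and C6-C11 are about equally far along. Turning to the other alkyne, at the transition state of the hydrogen member, C6-C11 and C10-C5 are about equally far along. With the members set side by side, the two members are about the same in the mean share of their change in bond order that the two forming bonds have made, the share of its change in bond order that C10-C5 has made, the share of its change in bond order that C6-C11 has made and the synchronicity, all at the transition state. Along the path, the transition state is early in both members.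

Where does each step end? In both drawn products, N1-N4 rises to a double bond and N9-N7 rises to a double bond, while C5-C11 stands as a double bond in the new bridge. For the step as a whole, the reaction energy in electronic energy between the separate, relaxed molecules of the two sides at ωB97M-V/def2-TZVP//B3LYP-D3(BJ)/def2-SVP in the gas phase for the hydrogen member, -40.6 kcal/mol, and that for the isopropyl member, -40.0 kcal/mol, are about the same.

Back at the barriers, the barrier in electronic energy above the separated molecules at B3LYP-D3(BJ)/def2-SVP in the gas phase for the hydrogen member, 14.2 kcal/mol, is higher than that for the isopropyl member, 12.7 kcal/mol.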